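Which bonds does the step `C[c:5]1nc[cH:9][n:3][n:1]1.COB(OC)[C:7]#[CH:8]>>COB(OC)[c:7]1[c:5](C)nc[cH:9][cH:8]1.[N:3]#[N:1]` make and break, and what reaction energy does the calculation give it? On the left, a methyl group sits on C5 of `C[c:5]1nc[cH:9][n:3][n:1]1` and a hydrogen on C9, while a dimethoxyboryl group sits on C7 of `[CH:8]#[C:7]B(OC)OC` and a hydrogen on C8. As drawn, from left to right, this step is a Diels-Alder reaction of a triazine or pyridazine with an alkyne in which dinitrogen leaves in the same kinetic step. From the saddle point the path followed at this level leads down to the aromatic ring and dinitrogen and passes the bicyclic adduct's geometry without stopping at a minimum. The molecule `C[c:5]1nc[cH:9][n:3][n:1]1` is a triazine, a six-membered ring of three carbon and three nitrogen atoms. N1 and N3 are its adjacent nitrogens, and C5 and C9 stand opposite each other across the ring. The partner `[CH:8]#[C:7]B(OC)OC` is a terminal alkyne and a boronic ester. On the product side stand `COB(OC)[c:7]1[cH:8][cH:9]cn[c:5]1C`, a pyridine, and `[N:3]#[N:1]`, dinitrogen. Two bonds form: C5-C7 and C9-C8. Two bonds break: C5-N1 and N3-C9. C7 and C8 take the ring places of N1 and N3. The third nitrogen of the triazine is the nitrogen of the pyridine. The boron on C7 and the methyl group on C5 stand on adjacent ring atoms of `COB(OC)[c:7]1[cH:8][cH:9]cn[c:5]1C`. The C7-C8 bond, triple in `C#CB(OC)OC`, is a ring bond in `COB(OC)c1cccnc1C`; N1-N3, a ring bond in `Cc1nccnn1`, is the triple bond of `N#N`. Geometries, harmonic frequencies and energies are all computed at B3LYP-D3(BJ)/def2-SVP in the gas phase; in this class two molecules become two others; the two reaction energies told here are taken between the separate, relaxed molecules of the two sides, as the product side's energy less the reactant side's; free energies are for ideal gases at 298.15 K, each species at 1 atm. This step has an electronic reaction energy of -90.4 kcal/mol; in free energy it stands at -85.4 kcal/mol: a correction of +5.0 kcal/mol. Zero-point energy and thermal enthalpy give +1.3 kcal/mol of the correction, the entropy term +3.7 kcal/mol. Leaving the class aside and counting all 2,071 computed steps in which two molecules become two others, none larger than 23 non-hydrogen atoms, around a median of +1.9 kcal/mol, four in five of the corrections lie from +0.1 kcal/mol to +3.7 kcal/mol; for a step whose class is not counted, that gives: electronic reaction energy plus 1.9 kcal/mol, margin 1.8 kcal/mol. A step run backwards has the opposite correction, though, so that estimate holds only for steps like those counted. Among 156 counted steps of this class the median correction is +3.9 kcal/mol; +2.1 kcal/mol to +4.9 kcal/mol holds four in five; this step's own correction lies over that range. The reaction energy in free energy of a further step of this class is estimated by its electronic reaction energy plus 3.9 kcal/mol, the margin being 1.8 kcal/mol (how far that range reaches from its median); neither margin says how accurate a reaction energy is at this level: each measures the spread of the correction. Worked on this step, the rule by the count of molecules gives -88.5 kcal/mol; computed: -85.4 kcal/mol; 3.1 kcal/mol apart, outside the count's margin of 1.8 kcal/mol. By the class's median, -90.4 kcal/mol plus 3.9 kcal/mol, the estimate for this step is -86.5 kcal/mol: a gap of 1.1 kcal/mol to the computed -85.4 kcal/mol, inside the class's margin of 1.8 kcal/mol; the nearer estimate is the class's; a step beyond the end of the class's range that lies nearer the median can still lie inside the class's margin, which is that range's longer side.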